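The ring in which the bonds change holds five atoms at the saddle point of this step: `COC(=O)C[N:2]=[N+:5]=[N-:3].NC(=O)[CH:4]=[CH2:1]>>COC(=O)C[N:2]1[N:5]=[N:3][C@@H:4](C(N)=O)[CH2:1]1`. As drawn, from left to right, this step is a 1,3-dipolar cycloaddition of an azide to an alkene. Three of the five reacting atoms are the azide nitrogens N2, N5 and N3; the other two are the alkene carbons C1 and C4. N2 carries the methylene that leads to the ester group, C4 carries the amide group, and C1 is the methylene end of the alkene. Reading the labels across the arrow, two bonds form: N2-C1 and N3-C4. C1-C4 drops to a single bond, and N2-N5 drops to a single bond. In the drawn product, N2, N5, N3, C4 and C1 make up a ring of five atoms, with N5-N3 as its double bond. At the saddle point the amide carbonyl is s-cis: its oxygen stands on the same side of its bond to C4 as the double bond C1-C4.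

The saddle point and the minima on both sides were optimised at B3LYP-D3(BJ)/def2-SVP in the gas phase, and every other level discussed here is a single point on those geometries. Two questions stay open. How high is the barrier at each level, and what does the reaction energy come to? How far do the single-point values lie from those at the level of the geometries?

The setting, unless another is named: electronic energy, B3LYP-D3(BJ)/def2-SVP, the gas phase, with a barrier measured from the separated molecules. The calculation finds a barrier that comes to 5.8 kcal/mol above the separated molecules, in electronic energy at B3LYP-D3(BJ)/def2-SVP in the gas phase. For the complete step there is a reaction energy that comes to -33.7 kcal/mol between the separate, relaxed molecules of the two sides, in electronic energy at B3LYP-D3(BJ)/def2-SVP in the gas phase.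

Next comes a single point at B3LYP-D3(BJ)/6-31G(d), which yields a barrier that comes to 5.3 kcal/mol above the separated molecules, in electronic energy at B3LYP-D3(BJ)/6-31G(d)//B3LYP-D3(BJ)/def2-SVP in the gas phase. Set against the level of the geometries, in electronic energy in the gas phase, the change from B3LYP-D3(BJ)/def2-SVP to B3LYP-D3(BJ)/6-31G(d)//B3LYP-D3(BJ)/def2-SVP moves the barrier, counted from the separated molecules, by 0.5 kcal/mol: the two values count as about the same. The same single point gives the complete step a reaction energy that comes to -34.7 kcal/mol between the separate, relaxed molecules of the two sides, in electronic energy at B3LYP-D3(BJ)/6-31G(d)//B3LYP-D3(BJ)/def2-SVP in the gas phase.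

A further single point on these geometries uses M06-2X/6-31G(d), and it yields a barrier that comes to 10.0 kcal/mol above the separated molecules, in electronic energy at M06-2X/6-31G(d)//B3LYP-D3(BJ)/def2-SVP in the gas phase. Here too the reference is the level of the geometries: in electronic energy in the gas phase, the change from B3LYP-D3(BJ)/def2-SVP to M06-2X/6-31G(d)//B3LYP-D3(BJ)/def2-SVP raises the barrier, counted from the separated molecules, by 4.2 kcal/mol. For the complete step, this single point gives a reaction energy that comes to -39.6 kcal/mol between the separate, relaxed molecules of the two sides, in electronic energy at M06-2X/6-31G(d)//B3LYP-D3(BJ)/def2-SVP in the gas phase. Outside that comparison, ωB97M-V/def2-TZVP, which benchmarks usually find more accurate, gives this step a barrier of 13.1 kcal/mol and a reaction energy of -34.2 kcal/mol on the same geometries.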